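The forecaster thought of this step as an amino group shifting over a three-membered ring while that ring opens. Let us put the structures on the board so we can see what it was looking at. The reactant is `C=C[C:8]1([NH:1]C)[CH2:2][CH:5]1N`, the product `C=C[C:8](=[CH2:2])[CH:5](N)[NH:1]C`. In the reactant C8, C2 and C5 make up a cyclopropane. C8 carries a vinyl group and the methylamino nitrogen N1, and C5 carries an amino group. Between the two drawings C5-C2 breaks, N1-C8 breaks, C5-N1 forms, and C8-C2 rises to a double bond. The product is an open chain, a diene whose C5 bears two nitrogens. The reacting atoms N1, C8, C2 and C5 form a ring of four atoms at the saddle point.

Now the reasoning. The forecaster reasoned that opening the small ring would supply the driving force. It thought that the amino group on C5 would steady positive character growing there as the ring bond stretches. It reasoned that the vinyl group on C8 would spread out the density left when the nitrogen departs. The forecaster pictured the nitrogen bridging between the two carbons with its lone pair, and it judged that the geometric demand of this would be small. Against that, the forecaster argued that changing three bonds at once, two of them breaking, should cost energy, and it expected the two helping groups and the ring opening to bring the barrier down again. For the geometry it expected both breaking bonds to be stretched beyond bonding yet still held. The forecaster assumed that bond breaking and bond making would be about equally advanced, so it guessed a central transition state.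

What does the saddle point look like in the calculation? For the distances it gives 2.18 Å for C5-N1 and 2.35 Å for C5-C2 and 1.77 Å for N1-C8 at the transition state. Before we talk about how much bonding is left, a word on our yardstick: the charges are IAO charges and the bond orders are of Wiberg's kind, in the IAO basis, at B3LYP-D3(BJ)/def2-SVP on the data set's geometries. With that yardstick we find C5-C2 with a bond order of 0.15 at the transition state and N1-C8 with a bond order of 0.55. The new bond appears as C5-N1 with a bond order of 0.29, and the ring bond that stays appears as C8-C2 with a bond order of 1.29. On how far each has come: C5-C2 has made 85% of its change in bond order, and N1-C8 has made 46% of its change in bond order. For the new bond, C5-N1 has made 29% of its change in bond order. So bond breaking is further along than bond making, where the forecaster had assumed them about equally advanced. Over the whole set, the three forming and breaking bonds have made 53% of their change in bond order on average.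

Next we need the energies, and a convention for them: energies are given in electronic energy at B3LYP-D3/TZVP in the gas phase, unless something else is named, and a barrier is counted from the reactant as the data set optimised it on its own. The energies are the RGD1 data set's own, at B3LYP-D3/TZVP; the set assigned the saddle point to this reaction with a trained classifier and reports no path followed from it at a DFT level; bond orders and charges are ours, at B3LYP-D3(BJ)/def2-SVP on the data set's geometries. For the forward direction the calculation gives a barrier of 59.7 kcal/mol in electronic energy at B3LYP-D3/TZVP in the gas phase (above the reactant as the data set optimised it on its own). Between the two sides it gives a reaction energy of -12.4 kcal/mol in electronic energy at B3LYP-D3/TZVP in the gas phase (between the molecules of the two sides, each as the data set optimised it on its own). For the way back it gives a reverse barrier of 72.1 kcal/mol in electronic energy at B3LYP-D3/TZVP in the gas phase (above the product as the data set optimised it on its own).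

Now we go through the guesses one at a time. On the ring bond: the blind forecast of 2.20 Å for C5-C2 at the transition state came out 0.15 Å too short, which counts as a hit. On the bond from the nitrogen to the quaternary carbon: the forecast of 2.00 Å for N1-C8 came out 0.23 Å too long. On where the saddle point stands between the two sides: the blind forecast that the transition state would be central holds: this is a central transition state. On the height: the blind forecast of 38.0 kcal/mol for the barrier in electronic energy at B3LYP-D3/TZVP in the gas phase (above the reactant as the data set optimised it on its own) came out 21.7 kcal/mol too low.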